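A: What happens to this ring, bond by bond, and how high is its barrier?

B: Take the reaction as drawn, `CN1[CH2:7][C:5](c2cccc([N+](=O)[O-])c2)=[C:2](C)[CH2:4]1>>Cn1[cH:7][c:5](-c2cccc([N+](=O)[O-])c2)[c:2](C)[cH:4]1.[H][H]`, and look at the groups around the named atoms. On the left stands a five-membered ring of one nitrogen and four carbons. The nitrogen carries a methyl group and is bonded to two methylene carbons, C7 and C4. C7 bears H7 as one of its two hydrogens, and C4 bears H4 in the same way. Next to C7 sits C5, which carries a phenyl ring with a nitro group in the meta position. Next to C4 sits C2, which carries a methyl group. C5 and C2 are joined by the one double bond of the ring. So each methylene carbon has the nitrogen on one side and one end of the double bond on the other. The two sides of the ring differ only in what stands on C5 and on C2.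

On the right the same five ring atoms are present, but C7 and C4 each hold one hydrogen, and a hydrogen molecule built from H7 and H4 stands beside the ring. The ring has become a pyrrole, and the substituents remain on the atoms that carried them. Now count the changes. Two bonds break, H7-C7 and C4-H4, and one new bond forms, H7-H4. C7-C5 rises to a double bond, C2-C4 rises to a double bond, and C5-C2 drops to a single bond. The nitro group and both methyl groups stand outside that list. H7 and H4 start on ring carbons that are both bonded to the nitrogen, and they end bonded to each other. What remains to ask is how high the saddle point of this step lies.

Each number in a solvent rests on single points at the gas-phase geometries, in electronic energy at B3LYP-D3(BJ)/def2-SVP, and is set against the gas phase; the barrier is counted from the minimum at the reactant end of the path; up to 0.5 kcal/mol counts as about the same. The calculation gives the step a barrier of 45.5 kcal/mol in the gas phase. For acetonitrile, the conductor-like model lowers the barrier by 1.0 kcal/mol; SMD lowers it by 0.7 kcal/mol. For toluene, the conductor-like model lowers the barrier by 0.5 kcal/mol; SMD lowers it by 0.1 kcal/mol: both count as about the same as in the gas phase. Between the two solvents in the conductor-like model the barrier differs by 0.5 kcal/mol, which counts as about the same. By charge is meant the IAO charge. The named atoms are the ring carbons C7, C5, C2 and C4 and the hydrogens H7 and H4: H7-C7 and C4-H4 break, H7-H4 forms, C7-C5 and C2-C4 gain double-bond character, and C5-C2 drops to a single bond. The named atoms bear 0.23 e less charge, whatever its sign, at the transition state than at the reactant end of the path. In every 100 steps computed alike whose named atoms bear over 0.10 e less charge, signs aside, at the transition state, acetonitrile in the conductor-like model lowers the barrier in 31, raises it in 34 and leaves it about the same in 35: this step belongs to the 31 with the lower barrier; in SMD acetonitrile lowers this step's barrier.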